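Let us take this case slowly, and begin with what is drawn. One partner is `CC[O-:8]`, an ethyl chain that ends in an oxygen, O8, which carries a formal negative charge. The other partner is `C1CC[CH:7]([Br:2])CC1`. Look at C7 there. It is a member of a six-membered ring of carbon atoms, it holds one hydrogen, it has a ring methylene group on either side, and it carries the bromine Br2. What comes out? The products are `CC[O:8][CH:7]1CCCCC1` and `[Br-:2]`. Compare the two sides and you see what must happen. O8-C7 forms, and the ethoxy group then sits on the ring. C7-Br2 breaks, and the bromine leaves with the negative charge that the oxygen brought in. All other bonds are drawn the same on both sides.

That leaves you with three questions. Do the two bonds change as a pair, or does one of them go ahead of the other? Where on the path does the transition state lie? And how high is the barrier?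

To follow a bond along a path you need a yardstick, and here it is: by bond order is meant the Wiberg bond order in the IAO basis, by charge the IAO charge. You also need a convention for the energies, which I give you once for the whole discussion: barriers are counted from the complex of the two partners; the geometries were optimised in that medium too; unless something else is named they are given in electronic energy, in a conductor-like polarizable continuum model of acetonitrile, at B3LYP-D3(BJ)/ma-def2-SVP (with p functions on hydrogen).

Now walk along the path from the reactant end. Keep your eye on C7 and on its two partners, the oxygen on one hand and the bromine on the other. At a point on the climb, the calculation finds that at 25% of the stretch of the path in which the bonds change the electronic energy at B3LYP-D3(BJ)/ma-def2-SVP (with p functions on hydrogen) in a conductor-like polarizable continuum model of acetonitrile is 7.3 kcal/mol above the complex of the two partners, with O8-C7 at 2.64 Å (bond order 0.11), C7-Br2 at 2.39 Å (0.59). Note both bond orders for yourself, and hold them against what a whole single bond looks like.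

Where is the top? In the calculation, the transition state lies at 34% of the stretch of the path in which the bonds change. How high is it? The saddle point corresponds to a barrier in electronic energy above the complex of the two partners at B3LYP-D3(BJ)/ma-def2-SVP (with p functions on hydrogen) in a conductor-like polarizable continuum model of acetonitrile that comes to 8.0 kcal/mol. A second level of theory, applied to the same geometries, yields a barrier in electronic energy above the complex of the two partners at ωB97M-V/def2-TZVP//B3LYP-D3(BJ)/ma-def2-SVP (with p functions on hydrogen) in a conductor-like polarizable continuum model of acetonitrile that comes to 10.5 kcal/mol.

Go on past the top. What is there to look at now? The same two distances at C7, and the same two bond orders, at the middle of the stretch. There at 50% of the stretch of the path in which the bonds change the electronic energy at B3LYP-D3(BJ)/ma-def2-SVP (with p functions on hydrogen) in a conductor-like polarizable continuum model of acetonitrile is 5.7 kcal/mol above the complex of the two partners, with O8-C7 at 2.30 Å (bond order 0.36), C7-Br2 at 2.68 Å (0.25). Set these values beside those of the point you noted a moment ago, and do the comparison yourself, bond by bond.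

One question is still open, the one about the sequence of the two bond changes. Is the oxygen in place when the bromine goes, or does the bromine move away while the oxygen is still coming in? The computed path settles it for this reaction: along the path O8-C7 lags behind C7-Br2.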